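Student: If I look only at the drawing of `O=CC=O` going to `[C-]#[O+]` and `C=O`, how high is the barrier, and what does the transition state look like?

Let me answer by way of somebody who tried just that, with nothing but the structures to go on. The forecaster pictured a hydrogen shift between neighbouring carbons, joined to the cleavage of the carbon-carbon bond in the same step. To the forecaster, the saddle point should be a three-centre arrangement of the two carbons and the moving hydrogen. The forecaster reasoned that the hydrogen would have to pass over a carbon-carbon bond that is itself coming apart. It reasoned that the new bond to hydrogen would be only partly made when the old one is largely gone, so it expected a costly climb. The forecaster thought that the oxygen of the departing fragment could take up electron density, and it thought that this would ease the climb somewhat. On the geometry, the forecaster argued that the hydrogen should still bridge both carbons, so the carbon-carbon bond was expected to be stretched but still there. The old bond to hydrogen was expected to be lengthened too. The forecaster judged that the heavy atoms would be advanced and that the hydrogen would be midway, so it concluded that the transition state should be central.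

Now let us fix the labels before we look at any result. The labelled reaction is `O=[CH:1][CH:3]=[O:5]>>[O+:5]#[C-:3].O=[CH2:1]`. The two aldehyde carbons are C1 and C3, joined by a single bond. H3 starts on C3, and O5 is the oxygen on that same carbon. As drawn, C1-H3 forms. C3-H3 breaks, and C1-C3 breaks as well. C1 keeps its own oxygen and its own hydrogen throughout. The reacting atoms C1, C3 and H3 make a ring of three atoms at the transition state.

Start with the carbon-carbon bond, which holds the two fragments to each other. The optimised reactant has a C1-C3 distance of 1.54 Å at the reactant end of the path, and the saddle point shows a C1-C3 distance of 2.22 Å at the transition state. The forecast of 1.95 Å for C1-C3 is 0.27 Å shorter than the calculated value.

Next comes the bond that H3 has to give up. At the start the calculation finds a C3-H3 distance of 1.12 Å at the reactant end of the path, and further on stands a C3-H3 distance of 1.09 Å at the transition state. On that length, the forecast of 1.30 Å for C3-H3 is 0.21 Å longer than the calculated value. For the bond that H3 has to make, C1-H3 at the transition state, 2.02 Å, is longer than C3-H3, 1.09 Å.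

Lengths are one way to ask how far each bond has come; bond orders are another. A word on what they mean: bond orders are Wiberg bond orders in the IAO basis and charges are IAO charges, at B3LYP-D3(BJ)/def2-SVP. In these terms, C1-C3 has made 46% of its change in bond order at the transition state. For the two bonds to hydrogen, C3-H3 has made 4% of its change in bond order, and C1-H3 has made 4% of its change in bond order. The comparison of the two breaking bonds is that the bond order of C3-H3 at the transition state, 0.86, is larger than that of C1-C3, 0.50. The carbon-oxygen bond of the departing fragment carries a bond order of 2.15 for C3-O5 at the transition state. On average the three forming and breaking bonds stand at 18% of their change in bond order. As to where the saddle point lies between the two ends of the path, the blind forecast that the transition state would be central does not hold: this is an early transition state.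

That leaves your question about the height. The convention comes before any energy: unless something else is named, an energy here is an electronic energy at ωB97M-V/def2-TZVP on geometries from B3LYP-D3(BJ)/def2-SVP in the gas phase, and a barrier is counted from the minimum at the reactant end of the path. Between the ends of the path the computed result is a -5.6 kcal/mol reaction energy in electronic energy between the minima at the two ends of the path at ωB97M-V/def2-TZVP//B3LYP-D3(BJ)/def2-SVP in the gas phase. For the climb to the three-membered arrangement the calculation gives a barrier in electronic energy above the minimum at the reactant end of the path at ωB97M-V/def2-TZVP//B3LYP-D3(BJ)/def2-SVP in the gas phase that comes to 78.4 kcal/mol. And for the height, the blind forecast of 56.0 kcal/mol for the barrier in electronic energy above the minimum at the reactant end of the path at ωB97M-V/def2-TZVP//B3LYP-D3(BJ)/def2-SVP in the gas phase lies 22.4 kcal/mol under the calculated value.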